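How far apart do the barriers of the step `C[C:4](C)([N+:5](=O)[O-])[CH2:8][OH:9]>>C[C:4](C)([OH:9])[CH2:8][N+:5](=O)[O-]` lie in two kinds of calculation on one set of geometries, where does the step stand among its class, and what allowance does a next step of the class need?

The steps classed with this one are steps that start from one molecule, taken from two public data sets and computed anew; they share one pattern of bonds with it: a carbon-nitrogen bond forms, a carbon-oxygen bond forms, a carbon-nitrogen bond breaks and a carbon-oxygen bond breaks. For the class it counts which bonds change and which of them share an atom, nothing else in the molecule; no member has more than 10 non-hydrogen atoms.

C4 carries no hydrogen: its substituents are two methyl groups, the nitro group through N5, and the neighbouring methylene carbon C8. C8 carries the hydroxyl group through O9, which makes the reactant a primary alcohol with the nitro group on the adjacent carbon. In the nitro group, N5 bears a formal positive charge, with one doubly bonded oxygen and one singly bonded oxygen that bears a formal negative charge. Reactant and product are isomers. N5 is the atom shared by C4-N5, which breaks, and C8-N5, which forms. O9 is the atom shared by C8-O9, which breaks, and C4-O9, which forms. All four changes belong to the same step, and at the saddle point the reacting atoms C4, N5, C8 and O9 form a ring of four atoms. The product is a tertiary alcohol: C4 now bears the hydroxyl group through O9, and C8, a methylene carbon, now bears the nitro group through N5.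

Both barriers are electronic energies in the gas phase, counted from the minimum at the reactant end of the path, on geometries from B3LYP-D3(BJ)/def2-SVP. Between M06-2X/def2-TZVP and ωB97M-V/def2-TZVP this step's barrier moves by -4.1 kcal/mol: from 77.6 kcal/mol to 73.5 kcal/mol. In its class, 107 steps computed alike, the same change comes to -2.1 kcal/mol in the median and to between -3.6 kcal/mol and -0.8 kcal/mol in eight of ten: this step lies under the lower end of that span. For a next step computed alike expect the barrier at ωB97M-V/def2-TZVP within 1.5 kcal/mol of its barrier at M06-2X/def2-TZVP plus the class's median: of the steps counted, eight of ten or more bear that out. Taken as it is, this step's barrier at M06-2X/def2-TZVP misses the one at ωB97M-V/def2-TZVP by 4.1 kcal/mol; with the median added it reads 75.5 kcal/mol and misses by 2.0 kcal/mol: outside the allowance. This step is itself among the 107 steps counted.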